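The reactant is an open chain: a carbon-carbon double bond with a methyl and a hydroxyl group on one carbon and an amino group on the other, which also holds a methylene carbon tied to an aldehyde group. The labelled reaction is `C/[C:3](O)=[C:6](/N)[CH2:2][CH:1]=O>>C[C@:3](O)([CH:1]=O)[C:6](N)=[CH2:2]`. The aldehyde group changes its place on the chain: C3-C1 forms and C2-C1 breaks. The reacting atoms form a ring of four atoms at the transition state.

Atom by atom, the IAO charge, at B3LYP-D3(BJ)/def2-SVP, in e at the reactant end of the path, then at the transition state, then at the product end: C1 0.27, 0.20, 0.25; C2 -0.30, -0.38, -0.42; C6 0.05, 0.20, 0.12; C3 0.13, 0.13, 0.18.

C6 is the carbon that bears the amino group, standing between the methylene carbon and the hydroxyl-bearing carbon. In the calculation, on the way to the transition state C6 has become more positive by 0.15 e: the largest such shift among the labelled atoms.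

Again reactant end, transition state, product end of the path: the Wiberg orders (IAO basis, at B3LYP-D3(BJ)/def2-SVP) of the bonds that change: C3-C1 0.02, 0.58, 0.93; C2-C1 0.98, 0.61, 0.02; C2-C6 0.99, 1.16, 1.78; C3-C6 1.67, 1.11, 0.94.

C1 is the aldehyde carbon, held by the methylene carbon C2 in the reactant and by the carbon C3 with the methyl and hydroxyl groups in the product. By the computed orders, among the bonds that form or break the one furthest along at the transition state is C3-C1, which forms, at 61% of its change in bond order; the one least far along is C2-C1, which breaks, at 39%.

A synchronicity of 1 would mean that the bonds that form or break (C3-C1 and C2-C1) have all gone through the same share of their change in bond order at the transition state; it is 0.77, and the bonds that only change their order are not counted in it.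

C2-C1 makes up 59% of the stretching of the two forming and breaking bonds in the transition state's imaginary mode (708i cm-1): the largest share.

In the drawing, C3-C6 drops to a single bond and C2-C6 rises to a double bond, and both bonds end at the amino-bearing carbon.

Reactant end of the path, transition state, product end: in that order, the sum of the Wiberg orders of the changing bonds that end at one atom: C6 (C2-C6 and C3-C6): 2.66, 2.27, 2.72, the transition state's the lowest of the three.

For the passage of the aldehyde group from the methylene carbon to the hydroxyl-bearing carbon the calculation gives a barrier of 45.1 kcal/mol in electronic energy above the minimum at the reactant end of the path at ωB97M-V/def2-TZVP//B3LYP-D3(BJ)/def2-SVP in the gas phase.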